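Which groups sit on the reacting atoms of `CC[C:1]#[N+:2][N-:3]C.C1C[C:5](=[O:8])C1>>CC[C:1]1=[N:2][N:3](C)[C:5]2(CCC2)[O:8]1`? In `CC[C:1]#[N+:2][N-:3]C` an ethyl group stands on C1 and a methyl group on N3, with N2 between them. In `[O:8]=[C:5]1CCC1`, cyclobutanone, C5 is the carbonyl carbon, a member of a ring of four carbons, and O8 is its oxygen.

The step drawn here, read from left to right, is a 1,3-dipolar cycloaddition of a nitrile imine to a carbonyl group.

What does each molecule bring to the step? The nitrile imine has a triple bond between C1 and N2 as drawn, a formal plus charge on N2 and a formal minus charge on N3. The ketone brings its double bond O8-C5.

What stands on the product side? The one molecule `CC[C:1]1=[N:2][N:3](C)[C:5]2(CCC2)[O:8]1` is neutral as drawn and holds a new ring of five atoms: C1, N2, N3, C5 and O8.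

Which bonds are new? Two bonds form, C1-O8 and N3-C5. Each joins an end of the chain of three atoms to the carbonyl group: C1 takes the oxygen, and N3 takes the carbon.

Which bonds are gone? No bond breaks outright. O8-C5 drops to a single bond, and C1-N2, a triple bond on the left, stands as a double bond on the right. The formal charges on N2 and N3 are gone from the drawing.

What becomes of C5? On the right it has four single bonds, and it is the one atom shared by the new ring and the ring of four carbons.

The geometries, the harmonic frequencies and the energies all come from one level, B3LYP-D3(BJ)/def2-SVP in the gas phase; in this class two molecules become one; for both reaction energies the reactant side's energy is taken off the product side's: a difference between the separate, relaxed molecules of the two sides; 298.15 K, every species an ideal gas at 1 atm.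

In electronic energy the reaction energy is -52.1 kcal/mol, in free energy -31.6 kcal/mol: this step's correction comes to +20.5 kcal/mol.

By itself the entropy term is +17.0 kcal/mol: of two molecules' translation and rotation only one molecule's is left in the product; the remaining +3.5 kcal/mol of the correction comes from zero-point energy and thermal enthalpy.

Across all classes, over 22,021 computed steps in which two molecules become one (none larger than 28 non-hydrogen atoms), the median of the corrections is +18.1 kcal/mol and four in five fall between +16.1 kcal/mol and +19.7 kcal/mol; without a class to go by, the estimate is the electronic reaction energy plus 18.1 kcal/mol, give or take 2.0 kcal/mol. The margin is too narrow for some kinds of joining, though, whose correction is only about 15 kcal/mol.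

Among 67 counted steps of this class the median correction is +19.0 kcal/mol; +17.7 kcal/mol to +20.1 kcal/mol holds four in five; the step told here stands over that range.

The class's rule gives a further step's reaction energy in free energy as its electronic reaction energy plus 19.0 kcal/mol, give or take 1.3 kcal/mol (how far that range reaches from its median); it is the correction's spread that the margin measures: how accurate the reaction energy is at this level is another matter.

Here the rule by the count of molecules yields -34.0 kcal/mol and the calculation -31.6 kcal/mol: a gap of 2.4 kcal/mol, outside that rule's margin of 2.0 kcal/mol.

The class's rule yields -52.1 kcal/mol plus 19.0 kcal/mol, that is -33.1 kcal/mol, and leaves 1.5 kcal/mol to the computed -31.6 kcal/mol: outside the class's margin of 1.3 kcal/mol; of the two the class's rule lands nearer.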